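In `CC(=O)[N-:4]/[N+:5](C)=[N:6]/C(F)(F)F.C[CH:1]=[CH2:7]>>CC(=O)[N:4]1[N:5](C)[N:6](C(F)(F)F)[CH2:7][C@@H:1]1C`, each of the three nitrogens of the azimine `CC(=O)[N-:4]/[N+:5](C)=[N:6]/C(F)(F)F` carries its own group: N4 bears an acetyl group, N5 a methyl group and N6 a trifluoromethyl group. As drawn, from left to right, this step is a 1,3-dipolar cycloaddition of an azimine to an alkene. N4 carries the formal negative charge and N5 the formal positive charge, and a double bond joins N5 to N6. The alkene is propene, `[CH2:7]=[CH:1]C`: C1 carries one hydrogen and a methyl group, C7 is a methylene end, and a double bond joins the two. The product `CC(=O)[N:4]1[C@@H:1](C)[CH2:7][N:6](C(F)(F)F)[N:5]1C` is one neutral molecule with a ring of five atoms, three nitrogens and two carbons. Two bonds are new on the product side: N6-C7 links the nitrogen bearing the trifluoromethyl group to the methylene end, and N4-C1 links the nitrogen bearing the acetyl group to the carbon bearing the methyl group. N6-N5 drops to a single bond, and C7-C1 drops to a single bond. No drawn bond is lost outright, and the formal charges on N4 and N5 are gone. In the product, C1 is a stereocentre, drawn as one configuration, with hydrogen, the methyl group, N4 and C7 as its four substituents. One set of geometries, optimised at B3LYP-D3(BJ)/def2-SVP, serves both levels; the comparison is of electronic energies in the gas phase; a reaction energy is the difference between the separate, relaxed molecules of the two sides. At B3LYP-D3(BJ)/def2-SVP this step's reaction energy is -45.9 kcal/mol; at B3LYP-D3(BJ)/def2-TZVP it is -36.8 kcal/mol, a shift of +9.1 kcal/mol. Among the 232 steps counted for this class, the same change of level shifts the reaction energy by +10.0 kcal/mol in the median, by +8.5 kcal/mol to +11.5 kcal/mol in eight of ten; this step, one of those counted, lies inside that span. With a further step of this class in hand, add 10.0 kcal/mol to the value at B3LYP-D3(BJ)/def2-SVP, and the result estimates its reaction energy at B3LYP-D3(BJ)/def2-TZVP, usually to within 1.5 kcal/mol, as far as that span reaches from the median; it is the shift's spread that the margin measures: how near either level comes to the true value is another matter. Applied to this step, the rule turns -45.9 kcal/mol into -35.9 kcal/mol (plus 10.0 kcal/mol), where B3LYP-D3(BJ)/def2-TZVP gives -36.8 kcal/mol, 0.9 kcal/mol away, inside the margin.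

How often such an estimate holds was counted on some computed cases of the class; for further cases it may hold less often.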